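Let us put the step on the board: `C[C:5](C)=[CH:10]Br.C[C:7](=[O:4])[O:9][OH:2]>>C[C:5]1(C)[C@@H:10](Br)[O:2]1.C[C:7]([OH:4])=[O:9]`. The forecaster pictured one concerted event, with O2 going over to both C5 and C10 in a single motion. The step drawn here, read from left to right, is an epoxidation of an alkene by a peracid (the Prilezhaev reaction). Partner A is `C[C:5](C)=[CH:10]Br`, which bears C5 and C10, and partner B is `C[C:7](=[O:4])[O:9][OH:2]`, which bears O2, O4, C7, H2 and O9.

We read the drawing slowly. C5 carries two methyl groups, and C10 carries the bromine. C5-O2 and C10-O2 form, and O2-O9 breaks. H2 leaves O2 for O4, so O2-H2 breaks and H2-O4 forms. That makes three bonds that form and two that break. On the other side of the peracid, O9-C7 rises to a double bond and C7-O4 drops to a single bond, while in the alkene C5-C10 drops to a single bond.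

Before any number, we stay with the forecaster a little longer. The forecaster argued that the two methyl groups on C5 should make the alkene a better nucleophile and should bring the barrier down. It reasoned that the bromine on C10 should weaken that nucleophilicity and should push the barrier up. The forecaster judged the balance of the two and guessed a figure for the barrier above the separated molecules. It reasoned that O2-O9 would already be stretched at the transition state, because its cleavage should drive the delivery of oxygen. The forecaster assumed that O2-H2 would stay an intact covalent bond there, with H2 still on O2. It concluded that the transition state should lie early, since the carbon-oxygen bonds would be only partly formed and H2 would still be untransferred.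

Now we turn to the calculation, and we begin with the height of the climb. The level is ωB97M-V/def2-TZVP//B3LYP-D3(BJ)/def2-SVP in the gas phase, the energies are given in electronic energy and a barrier is counted from the separated molecules, unless something else is named. In the calculation, the barrier in electronic energy above the separated molecules in the gas phase, always with the saddle point and the minima on both sides as optimised at B3LYP-D3(BJ)/def2-SVP, comes to 12.8 kcal/mol at B3LYP-D3(BJ)/def2-SVP, 17.3 kcal/mol at B3LYP/6-31G(d), 27.2 kcal/mol at M06-2X/6-31G(d), 23.5 kcal/mol at ωB97X-D/def2-SVP and 24.9 kcal/mol at ωB97M-V/def2-TZVP. The blind forecast of 18.0 kcal/mol for the barrier in electronic energy above the separated molecules at ωB97M-V/def2-TZVP//B3LYP-D3(BJ)/def2-SVP in the gas phase proved 6.9 kcal/mol too low. For the two sides of the drawing, the computed figure is a -52.2 kcal/mol reaction energy between the separate, relaxed molecules of the two sides, in electronic energy at ωB97M-V/def2-TZVP//B3LYP-D3(BJ)/def2-SVP in the gas phase.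

Let us go to the geometry, starting with the peroxide link. The path opens with an O2-O9 distance of 1.43 Å at the reactant end of the path and arrives at an O2-O9 distance of 1.86 Å at the transition state. The forecast of 1.88 Å for O2-O9 proved 0.02 Å too long, which counts as a hit.

The bond to hydrogen comes next on the board. Here the path starts from an O2-H2 distance of 0.99 Å at the reactant end of the path and reaches an O2-H2 distance of 1.02 Å at the transition state. The forecast of 1.00 Å for O2-H2 proved 0.02 Å too short, which counts as a hit.

We still have the new contacts to write down. On the alkene side, C10-O2 at the transition state, 2.16 Å, is longer than C5-O2, 1.97 Å. Across from H2, the optimised structure has an H2-O4 distance of 1.60 Å at the transition state.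

To go beyond distances we need a definition. Charges are IAO charges and bond orders are Wiberg bond orders in the IAO basis, at B3LYP-D3(BJ)/def2-SVP. Around C7 we find O9-C7 with a bond order of 1.33 at the transition state and C7-O4 with a bond order of 1.57. Between the alkene carbons stands C5-C10 with a bond order of 1.42. At the peroxide oxygen, the bond order of O2-H2 at the transition state, 0.70, is larger than that of O2-O9, 0.49.

A glance at one charge helps here. On the oxygen that stays with the acid, the path opens with a charge of -0.15 e on O9 at the reactant end of the path and arrives at a charge of -0.35 e on O9 at the transition state.

How far has each bond come at the saddle point? O2-O9 has made 50% of its change in bond order, and C5-O2 has made 39% of its change in bond order. C10-O2 has made 29% of its change in bond order, and H2-O4 has made 15% of its change in bond order. O2-H2 has made 12% of its change in bond order. Over all five, the several forming and breaking bonds have made 29% of their change in bond order on average.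

And the look of the transition state? The blind forecast that the transition state would be early holds: the transition state is early.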